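I start with what is drawn. The diene is `F/[CH:3]=[CH:1]/[CH:9]=[CH2:8]`. It is a chain of four carbons, C3, C1, C9 and C8. C3 carries a fluorine. C8 is a plain methylene end. The other molecule is `O=C1CCC[C:5](Cl)=[CH:4]1`. It is a ring of six carbons with a ketone in it. C4 sits next to the carbonyl carbon. C5 is one atom further on and carries a chlorine. C4 and C5 share the double bond.

Now the fork. Each end of the diene must find one carbon of that double bond. In the meta pairing the new bonds are C8-C4 and C3-C5, two bonds that form. In the ortho pairing the new bonds are C8-C5 and C3-C4. The other changes are common to both. C9-C1 rises to a double bond. C8-C9 and C1-C3 each drop to a single bond. The bond between C4 and C5 ends up single as well. The reacting atoms form a ring of six atoms at the transition state. Each pairing comes in an endo and an exo form. That makes four paths. The endo meta product is `O=C1CCC[C@@]2(Cl)[C@@H](F)C=CC[C@@H]12`, the exo meta product `O=C1CCC[C@@]2(Cl)[C@@H]1CC=C[C@@H]2F`, the endo ortho product `O=C1CCC[C@]2(Cl)CC=C[C@H](F)[C@H]12` and the exo ortho product `O=C1CCC[C@@]2(Cl)CC=C[C@H](F)[C@@H]12`.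

What would one expect from the structures alone? The forecaster reasoned that the lone pairs of fluorine would feed the diene and leave C8 as its electron-rich end. It reasoned that the carbonyl group would pull density from C5, and that the chlorine would not reverse this. The forecaster judged that C8 should therefore pair with C5 and C3 with C4. It thought that the meta pairing would be mismatched in polarity and would bring the fluorinated end to the carbon that already carries chlorine. Both ortho barriers were expected to lie below both meta barriers. Within each pairing the forecaster expected that the endo form would have the lower barrier, since it thought that the carbonyl would interact with C1 and C9 there.

I need energies now, and a convention for them: unless something else is named, an energy here is an electronic energy at ωB97M-V/def2-TZVP on geometries from B3LYP-D3(BJ)/def2-SVP in the gas phase, and a barrier is counted from the separated molecules. On the order of the four barriers, the blind forecast that the barriers would rise in the order the endo ortho path, the exo ortho path, the endo meta path and the exo meta path does not hold: in rising order of the barrier in electronic energy above the separated molecules at ωB97M-V/def2-TZVP//B3LYP-D3(BJ)/def2-SVP in the gas phase: the endo meta path, 23.4 kcal/mol, and the exo meta path, 24.0 kcal/mol, about the same; the endo ortho path, 25.3 kcal/mol, and the exo ortho path, 25.7 kcal/mol, about the same.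

I take the two meta paths side by side. In the calculation, the barrier in electronic energy above the separated molecules at ωB97M-V/def2-TZVP//B3LYP-D3(BJ)/def2-SVP in the gas phase of the exo meta path and that of the endo meta path lie 0.6 kcal/mol apart, which counts as about the same. I commit to the wording that the endo meta path and the exo meta path lie too close to name a winner. Next I set meta against ortho within the endo pair, where the barrier in electronic energy above the separated molecules at ωB97M-V/def2-TZVP//B3LYP-D3(BJ)/def2-SVP in the gas phase of the endo meta path lies 1.9 kcal/mol below that of the endo ortho path. The whole set spans a range of 2.3 kcal/mol between the lowest and the highest value of the barrier in electronic energy above the separated molecules at ωB97M-V/def2-TZVP//B3LYP-D3(BJ)/def2-SVP in the gas phase in the series.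

Now I look inside the transition states. One note on terms: the bond orders are of Wiberg's kind, in the IAO basis and the charges are IAO charges, at B3LYP-D3(BJ)/def2-SVP. On their position along the path, the transition state is early in all four paths. For the meta pairing I ask how the two new bonds stand to each other, and at the transition state of the endo meta path, C8-C4 and C3-C5 are about equally far along. The exo form gives a like statement: C3-C5 and C8-C4 are about equally far along at the transition state of the exo meta path. One measure covers all four paths, in rising order of the synchronicity at the transition state: the endo ortho path, 0.80, and the exo ortho path, 0.81, about the same; the exo meta path, 0.98, and the endo meta path, 0.99, about the same.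

Then the ends of the diene. For the methylene end the computed values run in rising order of the charge on C8 at the transition state: the endo ortho path, -0.26 e, and the exo ortho path, -0.26 e, about the same; the endo meta path, -0.23 e, and the exo meta path, -0.23 e, about the same. For the fluorinated end they run in rising order of the charge on C3 at the transition state: the endo meta path, 0.16 e, and the exo meta path, 0.17 e, about the same; the endo ortho path, 0.20 e, and the exo ortho path, 0.21 e, about the same.

Do the charges on C8 go along with the barrier?

Among the four paths, in every pair that differs in both, the lower barrier in electronic energy above the separated molecules at ωB97M-V/def2-TZVP//B3LYP-D3(BJ)/def2-SVP in the gas phase goes with the less negative charge on C8 at the transition state.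

Now the product side. The four products are set out in rising order of the reaction energy in electronic energy between the separate, relaxed molecules of the two sides at ωB97M-V/def2-TZVP//B3LYP-D3(BJ)/def2-SVP in the gas phase: the exo meta path, -43.5 kcal/mol, and the endo meta path, -43.3 kcal/mol, about the same; the exo ortho path, -39.4 kcal/mol; the endo ortho path, -36.9 kcal/mol.

Does the reaction energy go along with the barrier here?

Among the four paths, in every pair that differs in both, the lower barrier in electronic energy above the separated molecules at ωB97M-V/def2-TZVP//B3LYP-D3(BJ)/def2-SVP in the gas phase goes with the lower reaction energy between the separate, relaxed molecules of the two sides.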